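`Clc1ccc([C:4]#[N+:3][S-:8])cc1.C[C:1]#[C:5]C(F)F`

I read the groups off the drawing. C4 carries a para-chlorophenyl ring and is joined to N3, and N3 is joined to S8, which holds the negative charge. On the alkyne, C1 bears a methyl group and C5 bears a difluoromethyl group. The step as drawn is `Clc1ccc([C:4]#[N+:3][S-:8])cc1.C[C:1]#[C:5]C(F)F>>C[c:1]1[c:4](-c2ccc(Cl)cc2)[n:3][s:8][c:5]1C(F)F`. As drawn, from left to right, this step is a 1,3-dipolar cycloaddition of a nitrile sulfide to an alkyne.

I fix the bonds now. The new bonds are C4-C1 and S8-C5. The product ring runs through C1, C4, N3, S8 and C5. I count it once more without labels: the product holds a five-membered ring. The methyl group, the difluoromethyl group and the para-chlorophenyl ring all stay on their carbons as substituents of that ring.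

Two questions remain. How high is the climb, and how far down does the step lead?

The forecaster reasoned that the dipole was high in energy and that its pi system between nitrogen and sulfur was weak. It reasoned that bending the dipole would cost little, and that the barrier above the complex should be low. The forecaster thought that two new sigma bonds and the stabilisation of the new ring would outweigh the lost alkyne pi bond. That balance should make the step strongly downhill.

Now I settle what my numbers mean. Unless something else is named, an energy here is an electronic energy at ωB97M-V/def2-TZVP on geometries from B3LYP-D3(BJ)/def2-SVP in the gas phase, and a barrier is counted from the complex of the two partners.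

I start from the bare electronic energy. The calculation finds a barrier of 19.1 kcal/mol in electronic energy above the complex of the two partners at ωB97M-V/def2-TZVP//B3LYP-D3(BJ)/def2-SVP in the gas phase. The blind forecast of 12.0 kcal/mol for the barrier in electronic energy above the complex of the two partners at ωB97M-V/def2-TZVP//B3LYP-D3(BJ)/def2-SVP in the gas phase lies 7.1 kcal/mol under the calculated value.

Zero-point energy is next, and I write down a barrier of 19.0 kcal/mol in electronic energy with zero-point energy above the complex of the two partners at ωB97M-V/def2-TZVP//B3LYP-D3(BJ)/def2-SVP in the gas phase. Going from electronic energy to electronic energy with zero-point energy at B3LYP-D3(BJ)/def2-SVP in the gas phase moves the barrier, counted from the complex of the two partners, by 0.1 kcal/mol, which counts as about the same.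

Enthalpy comes after that, and I note a barrier of 18.1 kcal/mol in enthalpy above the complex of the two partners at ωB97M-V/def2-TZVP//B3LYP-D3(BJ)/def2-SVP in the gas phase.

I take free energy now. The free energy of activation is the free-energy gap between the saddle point and the starting minimum, at a stated temperature and standard state. In those terms I get a barrier of 21.1 kcal/mol in free energy (harmonic, 1 atm) above the complex of the two partners at ωB97M-V/def2-TZVP//B3LYP-D3(BJ)/def2-SVP in the gas phase. Going from electronic energy to free energy (harmonic, 1 atm) at B3LYP-D3(BJ)/def2-SVP in the gas phase raises the barrier, counted from the complex of the two partners, by 2.1 kcal/mol.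

The low modes are my next stop, and there I record a barrier of 20.1 kcal/mol in free energy (low modes after Grimme, 1 atm) above the complex of the two partners at ωB97M-V/def2-TZVP//B3LYP-D3(BJ)/def2-SVP in the gas phase.

The standard state is the last choice on my list. Here I write a barrier of 21.1 kcal/mol in free energy (harmonic, 1 M) above the complex of the two partners at ωB97M-V/def2-TZVP//B3LYP-D3(BJ)/def2-SVP in the gas phase. With the low modes after Grimme, I write a barrier of 20.1 kcal/mol in free energy (low modes after Grimme, 1 M) above the complex of the two partners at ωB97M-V/def2-TZVP//B3LYP-D3(BJ)/def2-SVP in the gas phase.

Now I go to the end of the path. The step ends with a -77.3 kcal/mol reaction energy in electronic energy between the minima at the two ends of the path at ωB97M-V/def2-TZVP//B3LYP-D3(BJ)/def2-SVP in the gas phase. The blind forecast of -65.0 kcal/mol for the reaction energy in electronic energy between the minima at the two ends of the path at ωB97M-V/def2-TZVP//B3LYP-D3(BJ)/def2-SVP in the gas phase lies 12.3 kcal/mol over the calculated value. I also note a -67.2 kcal/mol reaction energy in electronic energy between the minima at the two ends of the path at B3LYP-D3(BJ)/def2-SVP in the gas phase.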